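On seeing `C[CH2:1]/[C:5](C)=[C:2](/N)[O:9]C` and its two products, the forecaster thought of an alkyl shift from carbon to oxygen tied to an elimination. The forecaster pictured a ring of four atoms in which C1 would be bonded weakly to both C5 and O9 at once. It reasoned that such a four-centre arrangement would have no good orbital alignment. The forecaster argued that the substituents would help very little. It thought that the amino group on C2 might support positive charge on the carbon frame, but that the migrating carbon, primary and saturated, would have no means of spreading charge. It reasoned also that O9 would stay committed to C2 until that bond had lengthened. The forecaster judged the ynamine product to be costly in energy next to the reactant, and it inferred that the transition state should be late. From all this it expected a very high barrier. It guessed that C1 would sit between its old and new partners, somewhat closer to the oxygen.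

Now the structures as drawn. In the reactant `C[O:9]/[C:2](N)=[C:5](/C)[CH2:1]C`, C1 is the methylene carbon of the ethyl group on C5, and O9 is the methoxy oxygen on C2. In the products, `C[O:9][CH2:1]C` and `C[C:5]#[C:2]N`, C1-O9 is a new bond, C1-C5 is lost and C2-O9 is lost. The four reacting atoms C1, C5, C2 and O9 make up the ring at the saddle point.

What does that ring look like? The calculation gives lengths of 1.96 Å for C1-O9 and 2.57 Å for C1-C5 and 1.46 Å for C2-O9 at the transition state. A word on the bookkeeping of bonds: charges are IAO charges and bond orders are Wiberg bond orders in the IAO basis, at B3LYP-D3(BJ)/def2-SVP on the data set's geometries. On that footing the calculation gives a C1-O9 bond order of 0.40 at the transition state and a C1-C5 bond order of 0.37. For the two bonds that break, the bond order of C1-C5 at the transition state, 0.37, is smaller than that of C2-O9, 0.82. The carbon-carbon bond that remains in the ynamine shows a C2-C5 bond order of 1.92 at the transition state. On how far each bond has come: C1-C5 has made 64% of its change in bond order, and C1-O9 has made 41% of its change in bond order. For the bond from the methoxy oxygen to the frame, C2-O9 has made 17% of its change in bond order. Over the ring, the three forming and breaking bonds have made 40% of their change in bond order on average, and the calculation gives a synchronicity of 0.71 at the transition state. The charges put C5 with a charge of -0.35 e at the transition state and C2 with a charge of 0.17 e.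

How high is the climb? For what comes next, energies are given in electronic energy at B3LYP-D3/TZVP in the gas phase, unless something else is named, and a barrier is counted from the reactant as the data set optimised it on its own. The RGD1 data set reports no path followed from this saddle point at a DFT level; it assigned the saddle point to this reaction with a trained classifier; the energies, at B3LYP-D3/TZVP, are the set's own, and the bond orders and charges are ours, at B3LYP-D3(BJ)/def2-SVP on the set's geometries. The calculation gives a 111.0 kcal/mol barrier in electronic energy at B3LYP-D3/TZVP in the gas phase (above the reactant as the data set optimised it on its own). Between the two sides it gives a 40.3 kcal/mol reaction energy in electronic energy at B3LYP-D3/TZVP in the gas phase (between the molecules of the two sides, each as the data set optimised it on its own). For the way back it gives a 70.7 kcal/mol reverse barrier in electronic energy at B3LYP-D3/TZVP in the gas phase (above the separate products, each as the data set optimised it on its own).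

Now the verdicts, item by item. On the new bond to oxygen: the blind forecast of 2.05 Å for C1-O9 at the transition state came out 0.09 Å too long, which counts as a hit. On the bond from the ethyl carbon to the frame: the forecast of 2.15 Å for C1-C5 came out 0.42 Å too short. On the position of the saddle point: the blind forecast that the transition state would be late does not hold: the saddle point is central. On the height of the climb: the blind forecast of 68.0 kcal/mol for the barrier in electronic energy at B3LYP-D3/TZVP in the gas phase (above the reactant as the data set optimised it on its own) came out 43.0 kcal/mol too low.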